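`Brc1ccc([C:5]([CH:9]=[C:8]=[O:3])=[O:1])cc1.CO[C:6]#[CH:7]`

Study notes on this step. In the first partner the bromophenyl ring sits on C5, which also carries the carbonyl oxygen O1 and is bonded to C9. C9 is double-bonded to C8, the central carbon of the ketene, and O3 is the oxygen on C8. In the second partner the methoxy group sits on C6, and C6 is triple-bonded to C7, a terminal carbon with one hydrogen. As drawn: `Brc1ccc([C:5]([CH:9]=[C:8]=[O:3])=[O:1])cc1.CO[C:6]#[CH:7]>>CO[c:6]1[o:1][c:5](-c2ccc(Br)cc2)[cH:9][c:8](=[O:3])[cH:7]1`. As drawn, from left to right, this step is a [4+2] cycloaddition of an alpha-oxoketene with an alkyne to a 4H-pyran-4-one. The drawn product has a ring of six atoms, with the bromophenyl ring and the methoxy group on the two carbons next to the ring oxygen. Two bonds form, O1-C6 and C8-C7.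

From the structures one would expect C8 to be a hard electrophilic centre. The methoxy group on C6 should push electron density onto C7, and C6 should take on positive character. The forecaster reasoned that nucleophilic C7 would therefore attack C8 first. It expected O1-C6 to lag, with O1 swinging in to close onto C6 only past the saddle. The forecaster concluded that the path would have two stages. The partners should be well matched in polarity and the step strongly exothermic, so the saddle should sit early, with C8-C7 only partly developed and O1-C6 still apart. The forecaster expected the barrier to come from the cost of bending the alkyne and the ketene.

Now the calculation and its conventions: unless something else is named, an energy here is an electronic energy at B3LYP-D3(BJ)/def2-SVP in the gas phase, and a barrier is counted from the complex of the two partners. The bond orders are of Wiberg's kind, in the IAO basis and the charges are IAO charges.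

Where does the transition state lie on the path? The transition state comes at 17% of the stretch of the path in which the bonds change. The two bonds to read there are O1-C6 and C8-C7: 17% into the stretch of the path in which the bonds change, the electronic energy at B3LYP-D3(BJ)/def2-SVP in the gas phase stands at 9.2 kcal/mol above the complex of the two partners; O1-C6 is 2.66 Å long (bond order 0.02), C8-C7 is 2.11 Å long (0.30). For the height of this saddle, the calculation has a 14.0 kcal/mol barrier in electronic energy above the complex of the two partners at ωB97M-V/def2-TZVP//B3LYP-D3(BJ)/def2-SVP in the gas phase. Next to it stands a 9.2 kcal/mol barrier in electronic energy above the complex of the two partners at B3LYP-D3(BJ)/def2-SVP in the gas phase. The blind forecast of 12.0 kcal/mol for the barrier in electronic energy above the complex of the two partners at B3LYP-D3(BJ)/def2-SVP in the gas phase lies 2.8 kcal/mol over the calculated value. Now the position of the saddle: the blind forecast that the transition state would be early holds: judged by how far the bond changes have come at the transition state, 15% on average (under 40% early, over 60% late), the transition state is early; the per cent of the stretch says where it lies on the way, which is another measure.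

Do O1-C6 and C8-C7 change together or one after the other? The blind forecast that C8-C7 would change before O1-C6 along the path holds: along the path O1-C6 lags behind C8-C7. In numbers, C8-C7 reaches half of its change at 30% of the stretch of the path in which the bonds change, and O1-C6 reaches half of its change at 72% of that stretch. As for the shape of the path, the blind forecast that the path would run in two stages does not hold: the path has a single stage.

Back to O1-C6 and C8-C7 at a second point: 74% into the stretch of the path in which the bonds change, the electronic energy at B3LYP-D3(BJ)/def2-SVP in the gas phase stands at 13.9 kcal/mol below the complex of the two partners; O1-C6 is 1.93 Å long (bond order 0.56), C8-C7 is 1.51 Å long (0.97). The point at 74% of that stretch is not the path's end: its energy stands 53.7 kcal/mol above the minimum at the product end of the path. The step comes out with a reaction energy of -67.6 kcal/mol in electronic energy between the minima at the two ends of the path at B3LYP-D3(BJ)/def2-SVP in the gas phase.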